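Start from the drawn atoms. The alkene `[CH2:9]=[C:4](C)CC` has two unlike ends: C4 carries a methyl group and an ethyl group, while C9 is a bare methylene with only hydrogens on it. Diazomethane, `[CH2:2]=[N+:1]=[N-:6]`, has two unlike ends as well: C2 is a methylene, N6 is a terminal nitrogen with the formal negative charge and nothing else on it, and N1 sits between them with the formal positive charge.

Each of C2 and N6 has to find a carbon of the alkene, and there are two ways to pair them. On the substituted carbon at carbon path, C2-C4 forms and N6-C9 forms, which gives `CC[C:4]1(C)[CH2:2][N:1]=[N:6][CH2:9]1`, with C4 bonded to C2 and C9 in the ring. On the substituted carbon at nitrogen path, C2-C9 forms and N6-C4 forms, which gives `CC[C@@:4]1(C)[CH2:9][CH2:2][N:1]=[N:6]1`, with C4 bonded to N6 and C9 in the ring. Both products are five-membered rings. On either path, C2-N1 drops to a single bond and C4-C9 drops to a single bond.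

What would one expect from the drawings alone? The forecaster reasoned that C2 would be the electron-rich end of the dipole. It reasoned that the alkyl groups would make the alkene a weak electrophile. The forecaster judged that C9 would carry the larger orbital coefficient and would be the open site as well. It argued that C2 on C4 would be a poor electronic match and would run into the methyl and ethyl groups. The forecaster expected that the pairing of C2 with C9 and N6 with C4 would have the lower barrier, and that both the groups on C4 and the orbital match would set the gap.

A word on the energies: what follows is electronic energy at ωB97M-V/def2-TZVP on geometries from B3LYP-D3(BJ)/def2-SVP in the gas phase wherever nothing else is named, with each barrier counted from the separated molecules. On the two barriers, the blind forecast that the substituted carbon at nitrogen path would have the lower barrier holds: the barrier in electronic energy above the separated molecules at ωB97M-V/def2-TZVP//B3LYP-D3(BJ)/def2-SVP in the gas phase on the substituted carbon at carbon path, 20.0 kcal/mol, is higher than that on the substituted carbon at nitrogen path, 18.2 kcal/mol. The blind forecast of 3.0 kcal/mol for the gap by which the substituted carbon at nitrogen path would lie below the other, both barriers taken in electronic energy above the separated molecules at ωB97M-V/def2-TZVP//B3LYP-D3(BJ)/def2-SVP in the gas phase, came out 1.2 kcal/mol too large, which counts as a hit.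

Now the saddle points, where the reacting atoms form a ring of five atoms on each path. Two forming bonds need a look in each. Take the pairing of C2 with C4: the optimised structure has C2-C4 at 2.23 Å and N6-C9 at 2.29 Å at the transition state of the substituted carbon at carbon path. Then the pairing of C2 with C9, where the optimised structure has C2-C9 at 2.25 Å and N6-C4 at 2.32 Å at the transition state of the substituted carbon at nitrogen path.

Setting the two barriers side by side, the barrier in electronic energy above the separated molecules at ωB97M-V/def2-TZVP//B3LYP-D3(BJ)/def2-SVP in the gas phase of the substituted carbon at nitrogen path lies 1.8 kcal/mol below that of the substituted carbon at carbon path. The substituted carbon at nitrogen path is favoured over the substituted carbon at carbon path, of the paths computed.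

What separates the two saddle points? Progress of the bonds is the next thing to check, and for that, a convention: by bond order is meant the Wiberg bond order in the IAO basis, at B3LYP-D3(BJ)/def2-SVP. At the transition state of the substituted carbon at carbon path, C2-C4 and N6-C9 are about equally far along. The transition state is early in both paths. Comparing the two structures directly, the two paths are about the same in the mean share of their change in bond order that the two forming bonds have made and the synchronicity, all at the transition state.

Next, the two ring products. The reaction energy in electronic energy between the separate, relaxed molecules of the two sides at ωB97M-V/def2-TZVP//B3LYP-D3(BJ)/def2-SVP in the gas phase on the substituted carbon at carbon path, -36.7 kcal/mol, is higher than that on the substituted carbon at nitrogen path, -40.4 kcal/mol.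

One more look, at the level the geometries came from: the barrier in electronic energy above the separated molecules at B3LYP-D3(BJ)/def2-SVP in the gas phase on the substituted carbon at nitrogen path, 14.2 kcal/mol, is lower than that on the substituted carbon at carbon path, 16.3 kcal/mol.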